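Which bonds change in `c1c[n:2]ccc1C1CCC1.C[C:4](=[O:6])[O:8][OH:5]>>c1c[n+:2]([O-:5])ccc1C1CCC1.C[C:4]([OH:6])=[O:8]`, and what barrier does the calculation give for this step?

N2-O5 and H5-O6 have to form, and O5-H5 and O5-O8 have to break. The step drawn here, read from left to right, is an oxidation of a pyridine at nitrogen to its N-oxide by a peracid. Start with the pyridine `c1cc(C2CCC2)cc[n:2]1`. Its six-membered ring holds N2 and five carbons. N2 is neutral, carries no hydrogen and has two ring carbons as its neighbours. A cyclobutane ring is attached through one of its four carbons to the ring carbon three bonds away from N2. The peracid `C[C:4](=[O:6])[O:8][OH:5]` is an open chain: a methyl group on C4, C4 doubly bonded to O6 and singly bonded to O8, O8 bonded to O5, and O5 bonded to H5. In the step, O5 passes from O8 to N2, and H5 passes from O5 to O6. O8-C4 rises to a double bond, and C4-O6 drops to a single bond. In the product `[O-:5][n+:2]1ccc(C2CCC2)cc1`, N2 has three neighbours, the two ring carbons and O5, and it bears a formal positive charge. O5 bears a formal negative charge and has N2 as its one neighbour, and the molecule as a whole is neutral. The other product, `C[C:4](=[O:8])[OH:6]`, is acetic acid, with O8 as its doubly bonded oxygen and O6 as the oxygen that bears H5.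

Barriers are told in electronic energy, at B3LYP-D3(BJ)/def2-SVP; a solvent model enters by single points alone, on the geometries optimised in the gas phase; as its zero a barrier has the separated molecules. For this step the calculation gives a barrier of 11.6 kcal/mol in the gas phase and of 6.6 kcal/mol in a conductor-like polarizable continuum model of acetonitrile: the change of medium shifts the barrier by -5.0 kcal/mol. Across the 56 steps counted in this class, the shift of the barrier has -4.6 kcal/mol as its median and -5.3 kcal/mol to -3.6 kcal/mol as the span of eight in ten; this step, itself counted, lies within that span. Should a further step of the class come up, to get the barrier in the conductor-like model of acetonitrile, take 4.6 kcal/mol off the one in the gas phase; the margin on that is 1.0 kcal/mol (so far does the span reach from its median); the margin speaks of the shift alone and leaves open whether the continuum model is right. With this step's own numbers the rule reads 11.6 kcal/mol less 4.6 kcal/mol, or 7.0 kcal/mol; the calculation in the conductor-like model of acetonitrile gives 6.6 kcal/mol, and that leaves 0.4 kcal/mol, inside the margin; with nothing taken off the gap would be 5.0 kcal/mol.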